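`O=[S:5]1(=O)[CH2:4][CH:8]=[C:9](Oc2ccccc2)[CH2:3]1`

On the board we have a reactant that is a ring of five atoms. S5 bears two oxygens and is bonded to the two methylene carbons C3 and C4. C8 and C9 share the ring double bond, and C9 also carries a phenoxy group through its oxygen. Let us write the whole step out: `O=[S:5]1(=O)[CH2:4][CH:8]=[C:9](Oc2ccccc2)[CH2:3]1>>O=[S:5]=O.c1ccc(O[C:9]([CH:8]=[CH2:4])=[CH2:3])cc1`.

The step drawn here, read from left to right, is a cheletropic loss of sulfur dioxide from a 3-sulfolene to a diene.

Reading across, C4-S5 breaks and C3-S5 breaks, C8-C9 drops to a single bond, C4-C8 rises to a double bond, and C9-C3 rises to a double bond. The forecaster reasoned that the barrier would come from stretching two strong carbon-sulfur bonds at once before much conjugation had developed. The forecaster expected the phenoxy group on C9 to lower it modestly relative to the unsubstituted ring. The forecaster argued that the reaction should lie uphill in electronic energy because the bonds lost would be stronger than the conjugation gained.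

Now we need a convention for our numbers. Barriers are counted from the reactant at its lowest located minimum; unless something else is named they are given in electronic energy, in the gas phase, at ωB97M-V/def2-TZVP//B3LYP-D3(BJ)/def2-SVP.

For the bare climb the calculation finds a barrier in electronic energy above the reactant at its lowest located minimum at ωB97M-V/def2-TZVP//B3LYP-D3(BJ)/def2-SVP in the gas phase that comes to 32.1 kcal/mol. On the height of the climb, the blind forecast of 35.0 kcal/mol for the barrier in electronic energy above the reactant at its lowest located minimum at ωB97M-V/def2-TZVP//B3LYP-D3(BJ)/def2-SVP in the gas phase was 2.9 kcal/mol too high.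

Let us walk along the ladder of energies, one correction at a time. The first rung brings a barrier in electronic energy with zero-point energy above the reactant at its lowest located minimum at ωB97M-V/def2-TZVP//B3LYP-D3(BJ)/def2-SVP in the gas phase that comes to 30.4 kcal/mol. The next rung is a barrier in enthalpy above the reactant at its lowest located minimum at ωB97M-V/def2-TZVP//B3LYP-D3(BJ)/def2-SVP in the gas phase that comes to 30.6 kcal/mol. From there we reach a barrier in free energy (harmonic, 1 atm) above the reactant at its lowest located minimum at ωB97M-V/def2-TZVP//B3LYP-D3(BJ)/def2-SVP in the gas phase that comes to 30.9 kcal/mol. The soft vibrations get their own treatment in a barrier in free energy (low modes after Grimme, 1 atm) above the reactant at its lowest located minimum at ωB97M-V/def2-TZVP//B3LYP-D3(BJ)/def2-SVP in the gas phase that comes to 30.4 kcal/mol.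

The standard state of a free energy for a solute fixes the reference concentration or pressure at which each species is counted. Under the other reference we read a barrier in free energy (harmonic, 1 M) above the reactant at its lowest located minimum at ωB97M-V/def2-TZVP//B3LYP-D3(BJ)/def2-SVP in the gas phase that comes to 30.9 kcal/mol. Beside it stands a barrier in free energy (low modes after Grimme, 1 M) above the reactant at its lowest located minimum at ωB97M-V/def2-TZVP//B3LYP-D3(BJ)/def2-SVP in the gas phase that comes to 30.4 kcal/mol.

Now we keep the same geometries and change the method. With the saddle point and the minima on both sides kept as optimised at B3LYP-D3(BJ)/def2-SVP, the barrier in electronic energy above the reactant at its lowest located minimum in the gas phase comes to 16.3 kcal/mol at B3LYP-D3(BJ)/def2-SVP, 27.5 kcal/mol at M06-2X/6-31G(d), 30.2 kcal/mol at M06-2X/def2-TZVP and 32.1 kcal/mol at ωB97M-V/def2-TZVP. Taken against the geometry's own numbers, going from B3LYP-D3(BJ)/def2-SVP to M06-2X/6-31G(d)//B3LYP-D3(BJ)/def2-SVP, in electronic energy in the gas phase, raises the barrier, counted from the reactant at its lowest located minimum, by 11.2 kcal/mol. Then, going from B3LYP-D3(BJ)/def2-SVP to M06-2X/def2-TZVP//B3LYP-D3(BJ)/def2-SVP, in electronic energy in the gas phase, raises the barrier, counted from the reactant at its lowest located minimum, by 13.9 kcal/mol.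

Last come the solvent models on the board. Going from the gas phase to a conductor-like polarizable continuum model of acetonitrile at B3LYP-D3(BJ)/def2-SVP, in electronic energy, raises the barrier, counted from the reactant at its lowest located minimum, by 1.3 kcal/mol, and going from the gas phase to the SMD (solvation model based on density) continuum model of acetonitrile at B3LYP-D3(BJ)/def2-SVP, in electronic energy, raises the barrier, counted from the reactant at its lowest located minimum, by 1.5 kcal/mol. For the other solvent, going from the gas phase to a conductor-like polarizable continuum model of toluene at B3LYP-D3(BJ)/def2-SVP, in electronic energy, moves the barrier, counted from the reactant at its lowest located minimum, by 0.9 kcal/mol, which counts as about the same.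

Where does the step lead? The path closes with a reaction energy in electronic energy between the minima at the two ends of the path at ωB97M-V/def2-TZVP//B3LYP-D3(BJ)/def2-SVP in the gas phase that comes to 15.3 kcal/mol. The geometry's own method shows a reaction energy in electronic energy between the minima at the two ends of the path at B3LYP-D3(BJ)/def2-SVP in the gas phase that comes to -0.2 kcal/mol. A further count gives a reaction energy in electronic energy between the separate, relaxed molecules of the two sides at ωB97M-V/def2-TZVP//B3LYP-D3(BJ)/def2-SVP in the gas phase that comes to 16.4 kcal/mol. The blind forecast of 13.0 kcal/mol for the reaction energy in electronic energy between the separate, relaxed molecules of the two sides at ωB97M-V/def2-TZVP//B3LYP-D3(BJ)/def2-SVP in the gas phase was 3.4 kcal/mol too low.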